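Study notes, groups first. In `CN(C)C(=O)[CH:2]=[N+:5]=[N-:9]` the reacting carbon C2 carries one hydrogen and a dimethylamide group, bonded through its carbonyl carbon, with two methyl groups on the amide nitrogen. C2 is also bonded to N5, and N9 stands at the end of that chain. N5 bears the formal positive charge and N9 the formal negative charge. In `COC[C:3]#[N:1]` the nitrile carbon C3 carries a methoxymethyl group, whose ether oxygen is one methylene away from C3, and N1 is the terminal nitrogen. The right side is a single molecule, `COC[C:3]1=[N:1][N:9]=[N:5][C@@H:2]1C(=O)N(C)C`. The step drawn here, read from left to right, is a 1,3-dipolar cycloaddition of a diazo compound to a nitrile. Two bonds form, C2-C3 and N9-N1. The new ring has five atoms and runs C2, C3, N1, N9, N5 and back to C2. No bond breaks. C2-N5 drops to a single bond. C3-N1 drops to a double bond. The product is drawn with no formal charges on N5 and N9. In the product, C2 has four different neighbours: hydrogen, the amide carbonyl carbon, C3 and N5. The drawing gives that centre a defined configuration. The comparison is of electronic energies in the gas phase; a reaction energy is the difference between the separate, relaxed molecules of the two sides; one set of geometries, optimised at B3LYP-D3(BJ)/def2-SVP, serves both levels. The reaction energy of this step is -10.4 kcal/mol at B3LYP-D3(BJ)/def2-SVP, -12.1 kcal/mol at ωB97M-V/def2-TZVP; that is a shift of -1.7 kcal/mol. Within the class, over 63 counted steps, shifts run from -4.2 kcal/mol to -0.4 kcal/mol in eight cases of ten, with a median of -2.8 kcal/mol; among those counted, this step lies inside that span. On a further step of the class, the estimate of the reaction energy at ωB97M-V/def2-TZVP is the value at B3LYP-D3(BJ)/def2-SVP less 2.8 kcal/mol, usually to within 2.4 kcal/mol, as far as that span reaches from the median; it is the shift's spread that the margin measures: how near either level comes to the true value is another matter. Worked on this step, -10.4 kcal/mol less 2.8 kcal/mol makes -13.2 kcal/mol, where ωB97M-V/def2-TZVP gives -12.1 kcal/mol; the difference, 1.1 kcal/mol, is inside the margin.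

How often such an estimate holds was counted on some computed cases of the class; for further cases it may hold less often.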